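Start with the groups on the reacting atoms, as you can read them off this drawing: `N/[CH:1]=[C:8](/O)C[C:7](=O)[NH2:6]>>N[CH:1]([C:8]1(O)C[C:7]1=O)[NH2:6]`. A class here gathers steps in which the same bonds change; in this step a carbon-carbon bond forms, a carbon-nitrogen bond forms, a carbon-nitrogen bond breaks and a carbon-carbon double bond becomes a single bond; its fellow members are steps that start from one molecule, from two public data sets, recomputed here. Of a structure only the changing bonds, and which of them have an atom in common, decide on membership; 10 non-hydrogen atoms is the largest member's size.

What do you see at each of those atoms? The reactant is an open chain of four carbons. C1 carries an amino group and one hydrogen, and it is double-bonded to C8. C8 is the enol carbon: it carries a hydroxyl group, and a methylene group links it to C7. C7 is the carbonyl carbon of a primary amide, and N6 is the amide nitrogen with its two hydrogens. Which bonds change? The new C7-C8 bond joins the carbonyl carbon to the enol carbon. The C7-N6 bond breaks, and the N6-C1 bond forms. The C8-C1 bond drops to a single bond. At the saddle point the reacting atoms form a ring of four atoms. And what is new in the product? It has a three-membered ring of C7, C8 and the methylene carbon: a cyclopropanone with C7 as its ketone carbon. C8 now bears the hydroxyl group, C1 and two ring bonds, and C1 bears two amino groups and one hydrogen.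

Both barriers are electronic energies in the gas phase, counted from the minimum at the reactant end of the path, on geometries from B3LYP-D3(BJ)/def2-SVP. At B3LYP/def2-SVP this step's barrier is 78.7 kcal/mol, at B3LYP-D3(BJ)/def2-SVP 77.7 kcal/mol: a move by -1.0 kcal/mol. The 182 steps of its class computed alike show -0.7 kcal/mol in the median for that change, eight of ten between -1.8 kcal/mol and +0.2 kcal/mol: this step lies inside that span. The class's median move, -0.7 kcal/mol, is smaller than the allowance, so it is the allowance that counts; for a next step of this class computed alike, add the class's median to its barrier at B3LYP/def2-SVP and allow 1.1 kcal/mol either way for the barrier at B3LYP-D3(BJ)/def2-SVP: eight of ten or more of the counted steps lay inside. This step's own barriers, 78.7 kcal/mol at B3LYP/def2-SVP and 77.7 kcal/mol at B3LYP-D3(BJ)/def2-SVP, differ by 1.0 kcal/mol; with the median added the sum reads 78.0 kcal/mol and misses by 0.3 kcal/mol: within the allowance. This step is one of the 182 steps counted.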